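`C[C:8]1=[CH:2][S:7][C@H:9]1C(=O)C(F)(F)F>>C/[C:8]([CH:2]=[S:7])=[CH:9]\C(=O)C(F)(F)F`

`CC(C)O[C@@H:9]1[C:8](C)=[CH:2][S:7]1>>CC(C)O/[CH:9]=[C:8](\C)[CH:2]=[S:7]`

The two reactions drawn here belong to one class: read from left to right, each is a four-electron ring opening of a 2H-thiete.

Common to the trifluoroacetyl member and the isopropoxy member is a four-membered ring of one sulfur atom and three carbon atoms, with one carbon-carbon double bond inside the ring. Going round the ring, S7 is bonded to C2, which carries a hydrogen; C2 is double-bonded to C8, which carries a methyl group; C8 is bonded to the saturated carbon C9, which carries a hydrogen and closes the ring back to S7. In each reaction S7-C9 breaks, and no bond forms between atoms that were unconnected. S7-C2 rises to a double bond, C8-C9 rises to a double bond, and C2-C8 drops to a single bond. The one group that is changed sits directly on C9, an atom at one end of the breaking bond. In the trifluoroacetyl member it is a trifluoroacetyl group, attached through its carbonyl carbon; in the isopropoxy member it is an isopropoxy group, attached through its oxygen. Each product is an open-chain thioaldehyde: S7 stands at one end of the chain, on C2, and C9 stands at the other, with its hydrogen and the changed group.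

Each structure is optimised at B3LYP-D3(BJ)/def2-SVP, and the harmonic frequencies are computed on it at the same level; the numbers compared are barriers at B3LYP-D3(BJ)/def2-SVP in the gas phase; a gap is called only where it is larger than 1.0 kcal/mol; the zero of both barriers is the reactant at its lowest located minimum; the free energies are for 298.15 K, each molecule taken as an ideal gas at 1 atm. In electronic energy, the trifluoroacetyl member has a barrier of 24.2 kcal/mol and the isopropoxy member one of 8.8 kcal/mol: the two lie 15.4 kcal/mol apart, and the isopropoxy member has the lower barrier. The trifluoroacetyl member comes to a barrier of 22.7 kcal/mol in free energy, the isopropoxy member to one of 8.1 kcal/mol; between the two lies a gap of 14.6 kcal/mol, the isopropoxy member being the lower. The trifluoroacetyl member's barrier moves by -1.5 kcal/mol from electronic energy to free energy, the isopropoxy member's by -0.7 kcal/mol; taken as the isopropoxy member's barrier less the trifluoroacetyl member's, the gap is -15.4 kcal/mol in electronic energy and -14.6 kcal/mol in free energy, a move of 0.8 kcal/mol. For the 114 pairs counted in this class, which 91 reactions make up, a gap moves by 0.2 kcal/mol in the median where a barrier moves by 1.2 kcal/mol (sizes alone), and by 0.5 kcal/mol or less in eight pairs of ten; of the 72 pairs whose gap is called in electronic energy, the order in free energy is the same in 69, the reverse in none and too close to call in 3; this pair is among those counted. When a further pair of the class is taken up, the gap in free energy is usually found within 0.5 kcal/mol of the gap in electronic energy; against a gap's 0.2 kcal/mol, a barrier's own median move is 1.2 kcal/mol: twice as much or more; the 0.5 kcal/mol comes from the spread of the gaps' moves and says nothing of the error of the harmonic treatment. Worked on this pair: a move of 0.8 kcal/mol, beyond the allowance of 0.5 kcal/mol; the order of the two holds, with the isopropoxy member the lower in electronic energy as in free energy.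

How often such an estimate holds was counted on some computed cases of the class; for further cases it may hold less often.

On the same geometries the more reliable ωB97M-V/def2-TZVP gives electronic barriers of 31.6 kcal/mol for the trifluoroacetyl member and 14.4 kcal/mol for the isopropoxy member.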